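`[CH2:6]=[S+:1][O-:2].C[C:4](C)=[CH:9]C=O>>C[C:4]1(C)[CH2:6][S:1][O:2][C@@H:9]1C=O`

`[CH2:6]=[S+:1][O-:2].C[C:4](C)=[CH:9]c1cccnc1>>C[C:4]1(C)[CH2:6][S:1][O:2][C@@H:9]1c1cccnc1`

The two reactions shown share their class: either one, taken from left to right as drawn, is a 1,3-dipolar cycloaddition of a sulfine (a thiocarbonyl oxide) to an alkene.

Both reactions start from the same sulfine on the left-hand side, `[CH2:6]=[S+:1][O-:2]`: C6 is a methylene end doubly bonded to S1, and S1 carries O2, with a formal plus charge on S1 and a formal minus charge on O2. The second molecule on the left is the alkene partner. In the formyl member it is `C[C:4](C)=[CH:9]C=O`, in the 3-pyridyl member `C[C:4](C)=[CH:9]c1cccnc1`; each has two methyl groups on C4 and a double bond C4-C9. The right-hand side of each reaction is one neutral molecule: `C[C:4]1(C)[CH2:6][S:1][O:2][C@@H:9]1C=O` for the formyl member, `C[C:4]1(C)[CH2:6][S:1][O:2][C@@H:9]1c1cccnc1` for the 3-pyridyl member. It holds a ring of five atoms: C4, C6, S1, O2 and C9. Two bonds are new in both reactions, C6-C4 and O2-C9. C6-S1 drops to a single bond, C4-C9 drops to a single bond, and the formal charges on S1 and O2 are gone. The one group that is changed stands on C9: a formyl group in the formyl member, a 3-pyridyl ring in the 3-pyridyl member. It is bonded directly to C9 on both sides of each reaction, on an atom whose bonds change.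

The structures of reactants and products were optimised once, in the gas phase, and both media use them; one definition serves both members: right-hand side less left-hand side, taken between the separate, relaxed molecules of the two sides; a difference of 1.0 kcal/mol or less is too close to call; above that, the lower reaction energy is the more negative or less positive one; the level B3LYP-D3(BJ)/def2-SVP and electronic energy are common to the four reaction energies.

In the gas phase, -38.2 kcal/mol is computed as the reaction energy of the formyl member, -43.8 kcal/mol as that of the 3-pyridyl member, so that the 3-pyridyl member lies 5.6 kcal/mol lower.

In a conductor-like polarizable continuum model of acetonitrile the reaction energy of the formyl member is -34.4 kcal/mol and that of the 3-pyridyl member -40.6 kcal/mol: the 3-pyridyl member is lower in reaction energy by 6.2 kcal/mol.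

Subtracting the formyl member's reaction energy from the 3-pyridyl member's gives the energy of a formal exchange: the 3-pyridyl member's reaction forwards, the formyl member's backwards.

The step from the gas phase to the conductor-like model of acetonitrile changes the reaction energy of the formyl member by +3.8 kcal/mol and that of the 3-pyridyl member by +3.2 kcal/mol; the difference was -5.6 kcal/mol and becomes -6.2 kcal/mol: a change of 0.6 kcal/mol.

For 480 pairs from 376 reactions of the class, a reaction energy shifts by 3.4 kcal/mol in the median, a difference by 0.6 kcal/mol (sizes only); eight in ten differences change by 1.1 kcal/mol at most; ranking is possible in the gas phase for 374 pairs: in the conductor-like model of acetonitrile the ranking comes out the same in 338, opposite in none, too close to call in 36; this pair was itself counted.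

Looking ahead to the next pair of this class, take the difference as it stands in the gas phase and use that value in the conductor-like model of acetonitrile: eight pairs out of ten stay within 1.1 kcal/mol; in 338 of the 374 ranked pairs the lower member stays the same; for a single reaction energy the median shift is 3.4 kcal/mol, two times the difference's 0.6 kcal/mol or more; the 1.1 kcal/mol reflects how the differences scatter, not how accurate the continuum model is.

This pair: a change of 0.6 kcal/mol in the difference, within the 1.1 kcal/mol that covers eight pairs in ten; in the gas phase as in the conductor-like model of acetonitrile, the lower reaction energy belongs to the 3-pyridyl member.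

How often such an estimate holds was counted on some computed cases of the class; for further cases it may hold less often.

Oxidised sulfur needs a larger basis than def2-SVP. B3LYP-D3(BJ)/def2-SVP puts the gas-phase reaction energies too low: on the same geometries ωB97M-V/def2-TZVP gives -31.2 kcal/mol for the formyl member and -36.0 kcal/mol for the 3-pyridyl member.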